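Student: In `O=[C:2]1[CH2:5][CH2:3][C@@H:9]1F>>O=[C:2]=[CH2:5].F[CH:9]=[CH2:3]`, which bonds change at the ring atoms, and how high is the barrier?

Tutor: Begin with the ring as drawn. The reactant `O=[C:2]1[CH2:5][CH2:3][C@@H:9]1F` is a four-membered ring of carbons: going round, C2 is joined to C5, C5 to C3, C3 to C9, and C9 back to C2. C2 is the carbonyl carbon and bears the oxygen. C9, its neighbour in the ring, bears the fluorine and one hydrogen, and it is the stereocentre of the molecule. C5 and C3 are methylene groups: C5 sits next to the carbonyl carbon, and C3 sits next to the carbon with the fluorine.

Now look at the two products and sort the atoms. One product is ketene, `[CH2:5]=[C:2]=O`: its two carbons are C2 and C5, and the oxygen is still on C2. The other is vinyl fluoride, `[CH2:3]=[CH:9]F`: its two carbons are C9 and C3, and the fluorine is still on C9. So the ring atoms fall into two pairs, C2 with C5 and C9 with C3, and each pair is already bonded in the ring.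

That settles the four ring bonds. Two of them run between the pairs: C5-C3 and C9-C2 share no atom, and both must break. The other two run inside the pairs: C5-C2 rises to a double bond, which gives the ketene, and C3-C9 rises to a double bond, which gives the vinyl fluoride. The calculation treats all of this as one step, with the ring at one end of the path and the two fragments at the other.

Each number in a solvent rests on single points at the gas-phase geometries, in electronic energy at B3LYP-D3(BJ)/def2-SVP, and is set against the gas phase; the barrier is counted from the minimum at the reactant end of the path; up to 0.5 kcal/mol counts as about the same. For this cleavage of the ring, the calculation finds a barrier of 52.3 kcal/mol in the gas phase. For acetonitrile, the conductor-like model lowers the barrier by 1.3 kcal/mol; SMD raises it by 0.2 kcal/mol: the second counts as about the same as in the gas phase. For toluene, the conductor-like model lowers the barrier by 0.7 kcal/mol; SMD raises it by 0.9 kcal/mol. Of the two solvents in the conductor-like model, acetonitrile gives the lower barrier, by 0.6 kcal/mol. Charges are IAO charges. The labelled atoms are the four ring carbons as drawn, C2, C5, C3 and C9, and the bonds that change at them are C5-C3 and C9-C2, which break, and C5-C2 and C3-C9, which rise to double bonds. The labelled atoms bear about as much charge, whatever its sign, at the transition state as at the reactant end of the path. Of every 100 steps computed alike whose labelled atoms bear about as much charge, signs aside, at the transition state, acetonitrile in the conductor-like model lowers the barrier in 55, leaves it about the same in 33 and raises it in 12: this step is one of the 55 with the lower barrier; in SMD acetonitrile leaves this step's barrier about the same.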